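Question: what does the step between trifluoronitromethane and methyl acrylate do to its reacting atoms, and how high is its barrier?

Answer: In `FC(F)(F)[N+:8](=[O:9])[O-:5]` the trifluoromethyl group sits directly on N8, and N8 carries two oxygens besides: O9, drawn with a double bond, and O5, drawn with a single bond and a formal negative charge, while N8 itself bears the formal positive charge. In `COC(=O)[CH:2]=[CH2:7]` the ester group sits on C2, one end of the alkene, and C7, the other end, is a methylene end with two hydrogens. O5 and O9 are both attached to N8, and C2 and C7 are joined to each other, so one molecule offers a unit of three atoms with an oxygen at each end and the other offers a unit of two carbons.

The product is `COC(=O)[C@H:2]1[O:5][N:8](C(F)(F)F)[O:9][CH2:7]1`. In it O5 is bonded to C2 and O9 to C7, so the carbon with the ester group is the ring neighbour of O5 and the methylene carbon is the ring neighbour of O9. The ring as drawn has five atoms: two carbons, two oxygens and one nitrogen. The trifluoromethyl group stays on N8 and the ester group stays on C2, and the bonds inside these two groups are the same on both sides. C2 now carries a hydrogen, the ester group, O5 and C7, and it is drawn as a stereocentre.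

Two bonds form, O5-C2 and O9-C7. C7-C2 drops to a single bond, and so does O9-N8. The formal charges on N8 and O5 are gone in the product. At the saddle point of this step, C2, O5, N8, O9 and C7 form a ring of five atoms, and its shape is endo, with the ester carbonyl group s-cis to the reacting C7-C2 double bond.

Energies are electronic, at B3LYP-D3(BJ)/def2-SVP; the barrier is counted from the complex of the two partners; each number in a solvent rests on single points at the gas-phase geometries and is set against the gas phase; 0.5 kcal/mol or less counts as about the same. For this step the calculation gives a barrier of 25.3 kcal/mol in the gas phase. In acetonitrile the conductor-like model lowers the barrier by 1.0 kcal/mol and SMD lowers it by 1.7 kcal/mol. In toluene the conductor-like model lowers the barrier by 0.5 kcal/mol and SMD lowers it by 0.7 kcal/mol: the first counts as about the same as in the gas phase. Between the two solvents in the conductor-like model the barrier differs by 0.5 kcal/mol, which counts as about the same. Charges are IAO charges. The labelled atoms are C2 and C7 of the alkene and N8, O5 and O9 of the nitro group, and at them O5-C2 and O9-C7 form, C7-C2 and O9-N8 drop to a single bond, and N8-O5 is drawn single on both sides. Signs aside, the labelled atoms bear 0.42 e less charge at the transition state than at the reactant end of the path. In every 100 steps computed alike whose labelled atoms bear over 0.10 e less charge, signs aside, at the transition state, acetonitrile in the conductor-like model lowers the barrier in 31, raises it in 33 and leaves it about the same in 36: this step belongs to the 31 with the lower barrier; in SMD acetonitrile lowers this step's barrier.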